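Which bonds have to be made and broken here, label by label? You read them off `C[CH2:4][OH:7].CCC/[CH:5]=[N:9]/C>>C[CH:4]=[O:7].CCC[CH2:5][NH:9]C`. As drawn, from left to right, this step is an uncatalysed transfer of two hydrogens from an alcohol to an imine. The alcohol is ethanol, and you break two of its bonds, H4-C4 and O7-H7. The partner is an imine, and on it you form H4-C5 and H7-N9. Where does each hydrogen end up? H4 passes from carbon to carbon, from C4 to C5, and H7 passes from oxygen to nitrogen, from O7 to N9. What sits at the reacting atoms? C4 bears a methyl group and one further hydrogen, C5 bears a propyl chain and one further hydrogen, and N9 bears a methyl group. In the products, C4-O7 rises to a double bond, giving acetaldehyde, and C5-N9 drops to a single bond, giving an amine with a butyl chain and a methyl group on N9. Every barrier here is an electronic energy at B3LYP-D3(BJ)/def2-SVP; a barrier is counted from the separated molecules; no structure was relaxed in a solvent model: each such model acts on the gas-phase geometries as they are. For this step the calculation gives a barrier of 19.5 kcal/mol in the gas phase and of 20.1 kcal/mol in a conductor-like polarizable continuum model of acetonitrile, and the shift is +0.6 kcal/mol. Among the steps counted for the class, 167 in all, the shift of the barrier has +1.3 kcal/mol as its median and +0.6 kcal/mol to +1.9 kcal/mol as the span of eight in ten; this step is one of the counted; it lies at the lower edge of that span. As for a further step of this class, the barrier in the gas phase plus 1.3 kcal/mol serves as the estimate of the one in the conductor-like model of acetonitrile; that estimate has a margin of 0.7 kcal/mol (so far does the span reach from its median); the margin is on the shift alone, not on how true the continuum model is; at 0.7 kcal/mol the margin is over half of the median's 1.3 kcal/mol: the rule says which way the barrier shifts rather than how far. This step's barrier by the rule is 19.5 kcal/mol plus 1.3 kcal/mol, which is 20.8 kcal/mol, and the calculation in the conductor-like model of acetonitrile has 20.1 kcal/mol, so that 0.7 kcal/mol lies between the two, inside the margin; the barrier in the gas phase, left as it is, lies 0.6 kcal/mol from the value computed in the conductor-like model of acetonitrile: nearer than the rule's estimate. B3LYP-D3(BJ)/def2-SVP puts this step's gas-phase barrier too low: on the same geometries ωB97M-V/def2-TZVP gives 29.2 kcal/mol.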